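In `O=[CH:4][CH2:6]/[CH:3]=[CH:1]/O>>O=[CH:4][C@H:3]1[C@H:1](O)[CH2:6]1` the bonds to make are C6-C1 and C4-C3, the bond to break is C6-C4, and C1-C3 drops to a single bond. Steps of two public data sets, computed anew, with the same pattern of forming, breaking and order-changing bonds between the same elements make up its class.

Now the reactant, atom by atom. It is a chain of four carbons, C4, C6, C3, C1, with an oxygen at each end. C4 is an aldehyde carbon: a double bond to oxygen, one hydrogen, and a single bond to C6. C6 is a methylene group with two hydrogens, tied to C4 on one side and to C3 on the other. C3 carries one hydrogen and the double bond to C1. C1 carries one hydrogen and a hydroxyl group, and that end of the chain is an enol. The double bond is drawn trans, with C6 and the hydroxyl group on opposite sides.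

So the aldehyde carbon C4 leaves C6 and ends up on C3, the neighbouring carbon, while C6 keeps its bond to C3 and takes on C1 as a new partner. Both oxygens and all six hydrogens stay on the atoms that carry them, and the two species are neutral isomers. At the saddle point the reacting atoms C6, C1, C3 and C4 form a ring of four atoms.

What is new in `O=[CH:4][C@@H:3]1[CH2:6][C@H:1]1O` is a cyclopropane ring of C3, C1 and C6. C3 now bears the aldehyde group, C1 bears the hydroxyl group, and C3 and C1 are stereocentres with the configuration as drawn.

The geometries come from B3LYP-D3(BJ)/def2-SVP; the barriers, electronic energies in the gas phase, count from the minimum at the reactant end of the path. 72.6 kcal/mol at B3LYP/def2-SVP, 72.2 kcal/mol at B3LYP-D3(BJ)/def2-SVP: this step's barrier moves by -0.4 kcal/mol between the two. The 256 steps of its class computed alike show -0.5 kcal/mol in the median for that change, eight of ten between -1.8 kcal/mol and +0.2 kcal/mol: this step lies inside that span. A small median move, -0.5 kcal/mol: what counts on a next step of this class computed alike is the allowance, 1.3 kcal/mol around the barrier at B3LYP/def2-SVP with the median added: it held in eight of ten or more of these steps. For this step too the sum came within the allowance: 72.1 kcal/mol, 0.1 kcal/mol from its barrier at B3LYP-D3(BJ)/def2-SVP; taken as it is, the barrier at B3LYP/def2-SVP misses that at B3LYP-D3(BJ)/def2-SVP by 0.4 kcal/mol; this step is itself among the 256 steps counted.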